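Let me read the drawing before anything else. `O=C(c1cccc([C:5]#[N+:7][S-:2])c1)C(F)(F)F.Br[C:3]#[CH:1]>>O=C(c1cccc(-[c:5]2[n:7][s:2][c:3](Br)[cH:1]2)c1)C(F)(F)F`

On the left, C5 carries a benzene ring, and that ring holds a trifluoroacetyl group meta to C5. C5 is bonded to N7, and N7 to S2. N7 has the formal positive charge, S2 the formal negative charge. So the three-atom unit runs C5, N7, S2, with the aryl group at one end and nothing beyond S2 at the other. The partner is small. C3 bears the bromine, C1 bears the hydrogen, and a triple bond joins the two carbons. Two bonds form: C5-C1 and S2-C3. The product has a ring of five atoms, with the aryl group on C5 and bromine on C3.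

As drawn, from left to right, this step is a 1,3-dipolar cycloaddition of a nitrile sulfide to an alkyne.

Now the energies. The saddle point and the minima on both sides were optimised at B3LYP-D3(BJ)/def2-SVP. That is the geometry's own level. The two other levels, B3LYP/6-31G(d) and PBE0-D3(BJ)/def2-TZVP, are single points on those structures. How far does each one shift the barrier from the geometry's own level? How high is the barrier at each of the three? And what separates the two sides of the step?

Unless something else is named, an energy here is an electronic energy at B3LYP-D3(BJ)/def2-SVP in the gas phase, and a barrier is counted from the separated molecules.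

I take the shifts now, one level at a time. In electronic energy in the gas phase, the change from B3LYP-D3(BJ)/def2-SVP to B3LYP/6-31G(d)//B3LYP-D3(BJ)/def2-SVP raises the barrier, counted from the separated molecules, by 7.1 kcal/mol. Now the other single point. In electronic energy in the gas phase, the change from B3LYP-D3(BJ)/def2-SVP to PBE0-D3(BJ)/def2-TZVP//B3LYP-D3(BJ)/def2-SVP raises the barrier, counted from the separated molecules, by 1.7 kcal/mol.

Those are differences. Next I want the barriers themselves, in the same order of levels, beginning with the geometry's own. The barrier in electronic energy above the separated molecules in the gas phase, always with the saddle point and the minima on both sides as optimised at B3LYP-D3(BJ)/def2-SVP, comes to 7.4 kcal/mol at B3LYP-D3(BJ)/def2-SVP, 14.4 kcal/mol at B3LYP/6-31G(d) and 9.0 kcal/mol at PBE0-D3(BJ)/def2-TZVP.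

One question is left: the two ends of the step. I write down a -86.4 kcal/mol reaction energy in electronic energy between the separate, relaxed molecules of the two sides at B3LYP-D3(BJ)/def2-SVP in the gas phase. Beside it I set a -80.4 kcal/mol reaction energy in electronic energy between the separate, relaxed molecules of the two sides at B3LYP/6-31G(d)//B3LYP-D3(BJ)/def2-SVP in the gas phase. The third number for this step is a -96.1 kcal/mol reaction energy in electronic energy between the separate, relaxed molecules of the two sides at PBE0-D3(BJ)/def2-TZVP//B3LYP-D3(BJ)/def2-SVP in the gas phase.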